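Take the reaction `Cc1ccc([C:9](=[O:3])[CH2:5][SiH:1](C)C)cc1>>Cc1ccc([C:9]([O:3][SiH:1](C)C)=[CH2:5])cc1` and ask which bonds have to be made and broken. Si1-O3 has to form, and Si1-C5 has to break. The step drawn here, read from left to right, is a 1,3-shift of a silyl group from carbon to oxygen. Two further bonds change with them: C5-C9 rises to a double bond, and C9-O3 drops to a single bond.

What do you have on the left? The reactant is a ketone with a silyl group on the carbon next to the carbonyl group. C9 is the carbonyl carbon, double-bonded to O3. It carries two carbon neighbours: C5 and one carbon of a benzene ring. That ring has a methyl group para to C9, and it is the only substituent on the ring. C5 is a methylene group with two hydrogens, and it stands between C9 and Si1. Si1 carries one hydrogen and two methyl groups, which makes it a dimethylsilyl group.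

Now look at the three atoms in the chain that matter, C5, C9 and O3. Where does the silicon sit on that chain? On the left, Si1 is attached to C5, at one end. On the right, Si1 is attached to O3, at the other end. C9 stands in the middle on both sides and never carries the silicon.

What do you have on the right, then? The product is a silyl enol ether. O3 is now a single-bonded oxygen that links C9 to Si1. C5 has become a methylene end, double-bonded to C9, with its two hydrogens still in place. C9 still carries the benzene ring.

What stays untouched? Si1 keeps its hydrogen and both of its methyl groups, the benzene ring keeps its methyl group, and the bond from C9 to the ring is drawn the same on both sides. All of the change lies in the four bonds you have just named, among the four atoms Si1, O3, C5 and C9.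

Energies are electronic, at B3LYP-D3(BJ)/def2-SVP in the gas phase, counted from the minimum at the reactant end of the path; how far a bond has come means the share made of its change in Wiberg bond order between the path's two ends. The step has a barrier of 32.8 kcal/mol and a reaction energy of -5.0 kcal/mol. At the saddle point Si1-O3 measures 1.95 Å (bond order 0.43) and Si1-C5 measures 2.28 Å (bond order 0.39). On the mean the two forming and breaking bonds have come 55% of their way at the saddle point; the 136 steps of its class computed alike show a median of 54%, eight of ten between 52% and 55%: this step lies at the upper edge of that span, within a point of its end. Up to a reaction energy of -7.9 kcal/mol, their median, these steps make up the more downhill half, with saddle points at a median of 53%; the other half at 54%: within a point of each other: in this class the two halves do not part; this step is of the less downhill half. Three classes, computed alike and ordered by their median reaction energies, each with that median and, behind it, the median of how far the bonds have come at its saddle points: 54 steps of the kind a 1,3-dipolar cycloaddition of a nitrile imine to a carbonyl group: -42.9 kcal/mol, 26%; 118 steps of the kind a six-electron ring closure of a dienylketene to a cyclohexa-2,4-dienone: -28.6 kcal/mol, 27%; this step's own class, 136 steps: -7.9 kcal/mol, 54%. In this step's class the bonds have come within 2 points of the class's median in eight of ten or more of the steps: so much to allow for on a next step of the class.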